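In the step below, which of the two new carbon-carbon bonds has come further at the saddle point, and what is the barrier?

The step as drawn is `c1cc(C(/[CH:3]=[CH:2]/C2=CC(/C(C(C)=C2)=O)=C\NCCNc2ccnc3cc(ccc23)Cl)=O)ccc1Cl.[CH:7]1[CH:4]=[CH:8]C[CH:5]=1>>CC1C(=O)/C(=C/NCCNc2ccnc3cc(Cl)ccc23)C=C([C@H:2]2[C@@H:8]3C[C@@H:5]([CH:7]=[CH:4]3)[C@@H:3]2C(=O)c2ccc(cc2)Cl)C=1`.

The drawing shows a Diels-Alder reaction.

In the substrate, C2 and C3 are the two carbons of an alkene. C2 carries a six-membered ring that bears a ring ketone, a methyl group and an amine side chain. C3 carries the carbonyl of a para-chlorobenzoyl group. In the cyclopentadiene, C8-C4 and C7-C5 are the double bonds, C4-C7 is the single bond between them, and a methylene group links C8 to C5 and closes the five-membered ring.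

Two bonds form: C2-C8 and C3-C5. In the product, C2-C3, C8-C4 and C7-C5 are single bonds, and C4-C7 is a double bond.

C2 and C3 carry different groups, which opens three questions. Do the two new bonds have equal lengths at the saddle point? How far have the bonds of the reactants changed there? Which partner gives up electrons? The energies and structures were taken from OrbMol v2 (a neural network potential). The potential was fitted to ωB97M-V with def2-TZVPD. Energies and geometries both include a correction from a small network trained on like steps at the potential's target DFT level.

The transition state has C2-C8 at 2.15 Å and C3-C5 at 2.30 Å in the transition structure. The corresponding figures on the product side are a C2-C8 distance of 1.56 Å at the end of the path and a C3-C5 distance of 1.58 Å at the product end.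

Here GFN2-xTB supplied charges and Wiberg bond orders. The new bonds show a bond order of 0.34 for C2-C8 at the transition state and a bond order of 0.26 for C3-C5. The alkene of the substrate has a bond order of 1.41 for C2-C3. The cyclopentadiene has a bond order of 1.44 for C8-C4, a bond order of 1.39 for C4-C7 and a bond order of 1.49 for C7-C5.

As for the electrons, the cyclopentadiene has given up electron density at the saddle point, and the substrate has taken up electron density at the transition state.

What remains is the energy.

For the energies, counting starts at the separated molecules, with gas-phase electronic energy.

The step has a barrier of 12.6 kcal/mol. One initial conformer lies behind the barrier.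

Where does the step finish? The computation gives a -28.3 kcal/mol reaction energy, between the separate, relaxed molecules of the two sides. The carbonyl group on the alkene lies away from the diene (exo), and the other approach is not told here.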